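`[H]/N=[C:9](/[NH2:8])[C:2]1(C)C[C:7]1=C`

Four atoms make up the ring in which the bonds change at the saddle point: C2, C7, N8 and C9. In the reactant `[H]/N=[C:9](/[NH2:8])[C:2]1(C)C[C:7]1=C`, C2 is a ring carbon of a three-membered carbocycle; it bears a methyl group and the amidine carbon C9, and it is bonded directly to C7, the ring carbon that carries the exocyclic methylene group. The amino nitrogen N8 is attached to C9 and has no bond to C7. In the product `[H]/N=[C:9]1/[NH2+:8][C:7](=C)C[C-:2]1C`, C7-N8 forms and C2-C7 breaks. The small ring is thereby opened and a five-membered ring is closed, in which N8 is drawn with a positive formal charge and C2 with a negative one. The imine nitrogen on C9 and the methylene group on C7 are drawn unchanged on both sides.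

The saddle point and the two minima that it connects were optimised at B3LYP-D3(BJ)/def2-SVP in the gas phase; each of the other levels considered is a single-point evaluation on those structures. Two questions are open for this case. By how much does the barrier move when the level is changed? And how high is it at each level?

On the convention, what follows is electronic energy at B3LYP-D3(BJ)/def2-SVP in the gas phase wherever nothing else is named, with each barrier counted from the minimum at the reactant end of the path.

The shifts are taken in order, beginning with the level that differs from the geometry's own only by the absence of the dispersion term. The calculation gives the following for it: set against B3LYP-D3(BJ)/def2-SVP, B3LYP/def2-SVP//B3LYP-D3(BJ)/def2-SVP moves the barrier, counted from the minimum at the reactant end of the path, by 0.2 kcal/mol, which counts as about the same, both in electronic energy in the gas phase. For the next level the calculation finds that, set against B3LYP-D3(BJ)/def2-SVP, M06-2X/def2-TZVP//B3LYP-D3(BJ)/def2-SVP raises the barrier, counted from the minimum at the reactant end of the path, by 5.1 kcal/mol, both in electronic energy in the gas phase. For the remaining level the result is that, set against B3LYP-D3(BJ)/def2-SVP, ωB97M-V/def2-TZVP//B3LYP-D3(BJ)/def2-SVP raises the barrier, counted from the minimum at the reactant end of the path, by 3.7 kcal/mol, both in electronic energy in the gas phase.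

What these shifts amount to in absolute terms is the second question, and the levels are kept in the same order. According to the calculation, with the saddle point and the minima on both sides kept as optimised at B3LYP-D3(BJ)/def2-SVP, the barrier in electronic energy above the minimum at the reactant end of the path in the gas phase comes to 59.6 kcal/mol at B3LYP-D3(BJ)/def2-SVP, 59.4 kcal/mol at B3LYP/def2-SVP, 64.7 kcal/mol at M06-2X/def2-TZVP and 63.3 kcal/mol at ωB97M-V/def2-TZVP.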